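`C[CH:4]=[N+:8]=[N-:7].C/[N:9]=[CH:3]/CCC#N`

Notes to self on this step. The bonds to make are C4-C3 and N7-N9, in this reaction: `C[CH:4]=[N+:8]=[N-:7].C/[N:9]=[CH:3]/CCC#N>>C[C@@H:4]1[N:8]=[N:7][N:9](C)[C@@H:3]1CCC#N`. The step drawn here, read from left to right, is a 1,3-dipolar cycloaddition of a diazo compound to an imine.

Left side, atom by atom. In the diazo compound, C4 carries a methyl group and one hydrogen, and its double bond goes to N8. N8 is the middle atom of the chain of C4, N8 and N7, double-bonded to both neighbours, and it has the formal plus charge. N7 is the terminal atom, with the formal minus charge and N8 as its only neighbour. In the imine, C3 and N9 share a double bond. N9 carries a methyl group. C3 carries one hydrogen and two methylene groups, and the cyano group ends that chain.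

Right side. The product contains a five-membered ring and has no formal charges. Going round it: C4, N8, N7, N9, C3, and back to C4. C4-N8 drops to a single bond. C3-N9 drops to a single bond. N8-N7 is drawn double on both sides. The methyl groups and the cyano chain stay attached to the atoms that carried them on the left, and C4 and C3 are both drawn with defined stereochemistry.

Now the path itself, from the reactant end to the product end. Unless something else is named, an energy here is an electronic energy at B3LYP-D3(BJ)/def2-SVP in the gas phase, and a barrier is counted from the complex of the two partners. Also, the bond orders are of Wiberg's kind, in the IAO basis.

Look at C4-C3 and N7-N9: at 3% of the stretch of the path in which the bonds change the electronic energy at B3LYP-D3(BJ)/def2-SVP in the gas phase is 8.7 kcal/mol above the complex of the two partners, with C4-C3 at 2.61 Å (bond order 0.07), N7-N9 at 2.63 Å (0.04).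

Where does the transition state lie? In the calculation, the transition state comes at 40% of the stretch of the path in which the bonds change.

How high does it stand? Computed, the climb comes out as a 19.1 kcal/mol barrier in electronic energy above the complex of the two partners at B3LYP-D3(BJ)/def2-SVP in the gas phase. Right beside it stands a 20.6 kcal/mol barrier in electronic energy above the complex of the two partners at ωB97M-V/def2-TZVP//B3LYP-D3(BJ)/def2-SVP in the gas phase.

How far have the two forming bonds come at that transition state? The two forming bonds have made 35% of their change in bond order at the transition state, on average: by that measure (under 40% early, over 60% late) it is early; where it lies on the way, in per cent of the stretch, is another measure.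

The path runs in one stage.

Now look at C4-C3 and N7-N9 once more: at 98% of the stretch of the path in which the bonds change the electronic energy at B3LYP-D3(BJ)/def2-SVP in the gas phase is 14.1 kcal/mol below the complex of the two partners, with C4-C3 at 1.55 Å (bond order 0.97), N7-N9 at 1.47 Å (1.00).

At 98% of that stretch the path is not yet at its end: the energy there lies 6.4 kcal/mol above the minimum at the product end of the path. For the whole step, the calculation gives a reaction energy of -20.5 kcal/mol in electronic energy between the minima at the two ends of the path at B3LYP-D3(BJ)/def2-SVP in the gas phase.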